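How high is the barrier when a ruthenium hydride attacks this ketone? Here is the step, with the ketone and the metal complex on the left and the pair they give on the right: `CC[C@]1(Cc2ccccc2)OS(=O)(=O)C[C:4]1=[O:3].[RuH2:5]<-1<-2(<-[C-]#[O+])<-[P](C)(CC[NH:6]1CC[P]2(C)C)C>>CC[C@]1(Cc2ccccc2)OS(=O)(=O)C[C@@H:4]1[O-:3].[RuH+:5]<-1<-2(<-[P](C)(CC[NH:6]2CC[P]1(C)C)C)<-[C-]#[O+]`. In kind, the step is a hydride transfer from ruthenium to a carbonyl carbon, which gives an ion pair. As the drawing has it, C4-H5 forms, and Ru5-H5 breaks. A neural network potential named OrbMol v2 produced coordinates and energies. Arrows in the drawing mark ligands that give both electrons of the bond. The two molecules form one complex at the start.

Now for what sits on the metal. The ligands on Ru5 at the start include carbon monoxide and an amine pincer with two dimethylphosphino arms. Ru5 also carries a further hydride besides H5. Keep the labels straight: H5 is the hydride on Ru5, H6 sits on the amine nitrogen N6, and O3 is the ketone oxygen on C4. The ketone belongs to a cyclic sulfonate ester, with a methylene between C4 and the sulfonyl group, and an ethyl and a benzyl group on the ring carbon at the other side of C4.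

The forecaster had the structures, the type of step, the method and a remark on the start, but no number. The forecaster read each hydride as pushing against the strong partner set opposite it, and it judged H5 loosely held and eager to attack. It reasoned that the small methyl groups on the phosphine arms left the metal open, so crowding would cost little. It expected the sulfonyl group near C4, and the ring oxygen on the neighbouring carbon, to activate the ketone strongly, and it judged that C4 would turn tetrahedral in comfort within a ring of modest strain. It reasoned, mistakenly, that the ethyl and benzyl groups would hinder one face only, leaving the other open to attack; in fact they share a ring carbon, so one lies on each face. It expected H6 to hold on to O3 and steady the growing alkoxide, which it took to matter greatly in the gas phase, where pulling charges apart is costly. It judged that the electron-poor alkoxide would carry its charge well and stay tight against the cationic metal fragment. Taking these points together, the forecaster expected a low barrier and an early to middling saddle point.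

Now what the calculation found, energies first. OrbMol v2 was fitted to ωB97M-V/def2-TZVPD, and a small network taught at that level on like steps corrected the electronic energies. Electronic energies include no zero-point energy, and a hydrogen moves in this step. The zero is the first minimum, with gas-phase electronic energy. This step has a barrier that comes to 8.7 kcal/mol. Just one starting arrangement and conformer of the partners was followed. The guess for the barrier, 7.0 kcal/mol, turned out 1.7 kcal/mol too low. End minus start comes to -0.9 kcal/mol, and the two count as level.

Next, the geometry, starting with the two contacts of the moving hydride. C4-H5 is 1.75 Å at the transition state. For C4-H5 in the transition state the guess stood at 1.65 Å, 0.10 Å too short. Ru5-H5 stands at 1.76 Å at the saddle point. On Ru5-H5 in the transition structure the forecaster said 1.79 Å, which is 0.03 Å too long. The angle Ru5-H5-C4 is 148° in the transition structure. Then the amine side, where H6 meets the ketone oxygen. O3···H6 comes to 1.85 Å in the transition state. N6-H6 is 1.03 Å in the transition state. The angle N6-H6-O3 measures 159° in the transition structure. Two further entries for the notes. O3-C4 is 1.23 Å in the transition state. At the saddle point Ru5-N6 comes to 2.19 Å. Bond lengths at the start and the end are left out, as too few were checked.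

Last, the far end of the step. The step ends at an ion pair, in which O3 is held by H6 on N6. At the end H5 still bridges to Ru5, a contact that is not drawn. The earlier and later steps of the cycle were not calculated.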